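The azide `COC[N:9]=[N+:1]=[N-:7]` carries a methoxymethyl group on N9, which stands at one end of its chain of three nitrogen atoms, with N1 in the middle and N7 at the free end. The alkyne `COC(=O)[C:2]#[C:6]C(F)(F)F` has a different group on each carbon of its triple bond: the methyl ester group on C2 and the trifluoromethyl group on C6.

Which bonds have to form? The product is `COC[n:9]1[n:1][n:7][c:2](C(=O)OC)[c:6]1C(F)(F)F`, with a five-membered ring made of N9, N1, N7, C2 and C6. Two bonds form, N9-C6 and N7-C2. In the product the trifluoromethyl group stands on C6, next to the nitrogen that bears the methoxymethyl group, and the ester group stands on C2, next to N7.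

The step drawn here, read from left to right, is a 1,3-dipolar cycloaddition of an azide to an alkyne.

Where was the geometry found? The saddle point and the minima on both sides were optimised at B3LYP-D3(BJ)/def2-SVP, and at the saddle point the reacting atoms form a ring of five atoms. Every other level here is a single point on those geometries.

How high is the barrier, and how far does its number differ from one level to the next? Unless something else is named, barriers are counted from the separated molecules and given in electronic energy, in the gas phase, at B3LYP-D3(BJ)/def2-SVP.

What does each move away from the geometry's own level do? Take the level that keeps the basis set of the geometry's own level: from B3LYP-D3(BJ)/def2-SVP to ωB97X-D/def2-SVP//B3LYP-D3(BJ)/def2-SVP the barrier, counted from the separated molecules, rises by 3.4 kcal/mol; both barriers are in electronic energy in the gas phase. The next level changes the basis set as well: from B3LYP-D3(BJ)/def2-SVP to ωB97X-D/6-311+G(d,p)//B3LYP-D3(BJ)/def2-SVP the barrier, counted from the separated molecules, rises by 5.7 kcal/mol; both barriers are in electronic energy in the gas phase. Another functional with a third basis set comes next: from B3LYP-D3(BJ)/def2-SVP to ωB97M-V/def2-TZVP//B3LYP-D3(BJ)/def2-SVP the barrier, counted from the separated molecules, rises by 5.7 kcal/mol; both barriers are in electronic energy in the gas phase. The final level shares its basis set with the second one and has a functional of its own: from B3LYP-D3(BJ)/def2-SVP to M06-2X/6-311+G(d,p)//B3LYP-D3(BJ)/def2-SVP the barrier, counted from the separated molecules, rises by 4.4 kcal/mol; both barriers are in electronic energy in the gas phase.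

What are the barriers themselves? The reference for all four shifts is a 6.2 kcal/mol barrier at B3LYP-D3(BJ)/def2-SVP in the gas phase, in electronic energy, above the separated molecules. In the same order of levels, the calculation gives a 9.6 kcal/mol barrier at ωB97X-D/def2-SVP//B3LYP-D3(BJ)/def2-SVP in the gas phase, in electronic energy, above the separated molecules. Next comes an 11.9 kcal/mol barrier at ωB97X-D/6-311+G(d,p)//B3LYP-D3(BJ)/def2-SVP in the gas phase, in electronic energy, above the separated molecules. Then there is an 11.9 kcal/mol barrier at ωB97M-V/def2-TZVP//B3LYP-D3(BJ)/def2-SVP in the gas phase, in electronic energy, above the separated molecules. The sequence closes with a 10.6 kcal/mol barrier at M06-2X/6-311+G(d,p)//B3LYP-D3(BJ)/def2-SVP in the gas phase, in electronic energy, above the separated molecules.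

What separates the two ends of the path, from the azide and the alkyne to the ring? The geometry's own level has a -78.9 kcal/mol reaction energy at B3LYP-D3(BJ)/def2-SVP in the gas phase, in electronic energy, between the separate, relaxed molecules of the two sides. The order of levels stays as before, and it opens with a -85.9 kcal/mol reaction energy at ωB97X-D/def2-SVP//B3LYP-D3(BJ)/def2-SVP in the gas phase, in electronic energy, between the separate, relaxed molecules of the two sides. Then stands a -78.9 kcal/mol reaction energy at ωB97X-D/6-311+G(d,p)//B3LYP-D3(BJ)/def2-SVP in the gas phase, in electronic energy, between the separate, relaxed molecules of the two sides. The third entry is a -79.0 kcal/mol reaction energy at ωB97M-V/def2-TZVP//B3LYP-D3(BJ)/def2-SVP in the gas phase, in electronic energy, between the separate, relaxed molecules of the two sides. The final entry is a -79.5 kcal/mol reaction energy at M06-2X/6-311+G(d,p)//B3LYP-D3(BJ)/def2-SVP in the gas phase, in electronic energy, between the separate, relaxed molecules of the two sides.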